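The step is drawn as `COc1ccccc1[C-:7]([CH:6]=[CH2:4])[N+:3]#[C:5]C>>COc1ccccc1[C:7]1=[CH:6][CH2:4][C:5](C)=[N:3]1`. On the left, C7 carries the formal negative charge and bears three groups: a phenyl ring with a methoxy group ortho to C7, the vinyl group of C6 and C4, and N3. N3 carries the formal positive charge and is triple-bonded to C5, which bears a methyl group. Read along the chain, C5, N3, C7, C6 and C4 make an open row of five atoms, with C5 and C4 at its ends. As drawn, from left to right, this step is a 1,5-electrocyclisation of a C-vinyl nitrile ylide. C5-C4 is the one new bond, and it closes a five-membered ring. In the drawn product, C7-C6 rises to a double bond and C6-C4 drops to a single bond, while C5-N3 is drawn double where the left side has it triple.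

What barrier does this closure meet? What energy separates the two sides? And how far do these numbers differ from level to level? The saddle point and the minima on both sides were optimised at B3LYP-D3(BJ)/def2-SVP, and each further level here is a single point on those structures. For what comes next, unless something else is named, an energy here is an electronic energy at B3LYP-D3(BJ)/def2-SVP in the gas phase, and a barrier is counted from the reactant at its lowest located minimum. The calculation finds a barrier in electronic energy above the reactant at its lowest located minimum at B3LYP-D3(BJ)/def2-SVP in the gas phase that comes to 11.1 kcal/mol. For the step as a whole, it places a -44.6 kcal/mol reaction energy in electronic energy between the separate, relaxed molecules of the two sides at B3LYP-D3(BJ)/def2-SVP in the gas phase.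

The next level keeps the functional and takes another basis set: B3LYP-D3(BJ)/def2-TZVP. The single point on the saddle point and the minima yields a barrier in electronic energy above the reactant at its lowest located minimum at B3LYP-D3(BJ)/def2-TZVP//B3LYP-D3(BJ)/def2-SVP in the gas phase that comes to 10.4 kcal/mol. The two sides are separated by a -43.4 kcal/mol reaction energy in electronic energy between the separate, relaxed molecules of the two sides at B3LYP-D3(BJ)/def2-TZVP//B3LYP-D3(BJ)/def2-SVP in the gas phase. In electronic energy in the gas phase, the change from B3LYP-D3(BJ)/def2-SVP to B3LYP-D3(BJ)/def2-TZVP//B3LYP-D3(BJ)/def2-SVP moves the barrier, counted from the reactant at its lowest located minimum, by 0.7 kcal/mol, which counts as about the same.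

The third level returns to the basis set of the optimisation and takes another functional: PBE0-D3(BJ)/def2-SVP. Its single point yields a barrier in electronic energy above the reactant at its lowest located minimum at PBE0-D3(BJ)/def2-SVP//B3LYP-D3(BJ)/def2-SVP in the gas phase that comes to 10.2 kcal/mol. Between the two sides stands a -51.3 kcal/mol reaction energy in electronic energy between the separate, relaxed molecules of the two sides at PBE0-D3(BJ)/def2-SVP//B3LYP-D3(BJ)/def2-SVP in the gas phase. In electronic energy in the gas phase, the change from B3LYP-D3(BJ)/def2-SVP to PBE0-D3(BJ)/def2-SVP//B3LYP-D3(BJ)/def2-SVP moves the barrier, counted from the reactant at its lowest located minimum, by 0.9 kcal/mol, which counts as about the same. Outside that comparison, ωB97M-V/def2-TZVP, which benchmarks usually find more accurate, gives this step a reaction energy of -53.3 kcal/mol on the same geometries.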